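Which bonds have to change in `N#Cc1cccc([C@H:2]2[CH2:4][CH:8]=[N:9]2)c1>>N#Cc1cccc(/[CH:2]=[N:9]\[CH:8]=[CH2:4])c1`? C4-C2 breaks. C4-C8 rises to a double bond, N9-C2 rises to a double bond, and C8-N9 drops to a single bond. That makes four bonds to keep track of, and one of them is lost outright. The drawn reactant holds a four-membered ring with a carbon-nitrogen double bond inside it. A benzene ring carrying a cyano group sits on the ring carbon that has a single bond to nitrogen. The drawn product has lost the four-membered ring: its open chain runs from the carbon bearing the benzene ring, through nitrogen, to a methylene end. The cyano group and the benzene ring take no part in the bond changes named above.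

The step drawn here, read from left to right, is a four-electron ring opening of a 1-azetine.

What has to be known now? How high is the saddle point between these two structures? And when somebody says "the barrier", how many numbers can that one saddle point carry, and how far apart do they lie? A figure means nothing until its reference is fixed. Barriers are counted from the reactant at its lowest located minimum; unless something else is named they are given in electronic energy, in the gas phase, at ωB97M-V/def2-TZVP//B3LYP-D3(BJ)/def2-SVP. Between the two structures the calculation finds a 39.4 kcal/mol barrier in electronic energy above the reactant at its lowest located minimum at ωB97M-V/def2-TZVP//B3LYP-D3(BJ)/def2-SVP in the gas phase.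

A sceptic asks next what becomes of that figure as each further term is counted. Counting the zero-point energy leaves a 37.6 kcal/mol barrier in electronic energy with zero-point energy above the reactant at its lowest located minimum at ωB97M-V/def2-TZVP//B3LYP-D3(BJ)/def2-SVP in the gas phase. Enthalpy is the next kind to check. For this kind the saddle point stands behind a 37.6 kcal/mol barrier in enthalpy above the reactant at its lowest located minimum at ωB97M-V/def2-TZVP//B3LYP-D3(BJ)/def2-SVP in the gas phase.

Free energy has to be checked on its own. The harmonic treatment brings a 37.9 kcal/mol barrier in free energy (harmonic, 1 atm) above the reactant at its lowest located minimum at ωB97M-V/def2-TZVP//B3LYP-D3(BJ)/def2-SVP in the gas phase. Taken as a correction by itself, going from electronic energy to free energy (harmonic, 1 atm) at B3LYP-D3(BJ)/def2-SVP in the gas phase lowers the barrier, counted from the reactant at its lowest located minimum, by 1.5 kcal/mol. How much hangs on the treatment of the low modes? Handling them after Grimme brings a 37.7 kcal/mol barrier in free energy (low modes after Grimme, 1 atm) above the reactant at its lowest located minimum at ωB97M-V/def2-TZVP//B3LYP-D3(BJ)/def2-SVP in the gas phase.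

One choice remains open. A standard state is the reference to which a free energy is referred, and for a dissolved species that reference is a fixed concentration of the solute. Does that reference touch this barrier? The harmonic treatment now returns a 37.9 kcal/mol barrier in free energy (harmonic, 1 M) above the reactant at its lowest located minimum at ωB97M-V/def2-TZVP//B3LYP-D3(BJ)/def2-SVP in the gas phase. With the low modes after Grimme, the figure is a 37.7 kcal/mol barrier in free energy (low modes after Grimme, 1 M) above the reactant at its lowest located minimum at ωB97M-V/def2-TZVP//B3LYP-D3(BJ)/def2-SVP in the gas phase.

Where does the step lead? The path ends with a reaction energy of -0.6 kcal/mol in electronic energy between the minima at the two ends of the path at ωB97M-V/def2-TZVP//B3LYP-D3(BJ)/def2-SVP in the gas phase. The same pair of minima shows a reaction energy of -6.4 kcal/mol in electronic energy between the minima at the two ends of the path at B3LYP-D3(BJ)/def2-SVP in the gas phase.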